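Start at the reactant end of the path, where both molecules are still whole and nothing has been handed over. On one side sits a benzyl alcohol with two fluorines on the ring, `OCc1cc(F)cc(F)c1`; on the other, an imine with a methoxymethyl group on its nitrogen, `C=NCOC`. Drawn out with the reacting atoms labelled, the step is `Fc1cc(F)cc([CH2:1][OH:4])c1.COC[N:2]=[CH2:9]>>Fc1cc(F)cc([CH:1]=[O:4])c1.COC[NH:2][CH3:9]`. As drawn, from left to right, this step is an uncatalysed transfer of two hydrogens from an alcohol to an imine.

Read it the way you read any scheme on a whiteboard. C1 is the alcohol carbon: it carries H1 and O4, and O4 carries H4. In the imine, N2 and C9 share the double bond, and C9 is a methylene end. The drawing asks for two new bonds, H1-C9 and H4-N2, and two bonds to be lost, H1-C1 and O4-H4. So H1 moves from carbon to carbon and H4 moves from oxygen to nitrogen. C1-O4 rises to a double bond, which leaves an aldehyde on the ring, and C9-N2 drops to a single bond, which leaves a secondary amine.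

Two conventions for what comes next. The level is B3LYP-D3(BJ)/def2-SVP in the gas phase, the energies are given in electronic energy and a barrier is counted from the complex of the two partners, unless something else is named. By bond order is meant the Wiberg bond order in the IAO basis.

Now along the path. The path runs in one stage. Where does the transition state lie? The transition state lies at 49% of the stretch of the path in which the bonds change. How far have the four bonds changed at that point? The four forming and breaking bonds have made 48% of their change in bond order at the transition state, on average: by that measure (under 40% early, over 60% late) it is central; where it lies on the way, in per cent of the stretch, is another measure.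

The atoms to watch at the transition state are H4, on its way from O4 to N2, and H1, on its way from C1 to C9. 49% into the stretch of the path in which the bonds change, the electronic energy at B3LYP-D3(BJ)/def2-SVP in the gas phase stands at 28.3 kcal/mol above the complex of the two partners; H1-C9 is 1.50 Å long (bond order 0.34), H4-N2 is 1.17 Å long (0.55), H1-C1 is 1.28 Å long (0.57), O4-H4 is 1.31 Å long (0.34). How high is the barrier for this pair? The calculation has a barrier that comes to 28.3 kcal/mol above the complex of the two partners, in electronic energy at B3LYP-D3(BJ)/def2-SVP in the gas phase. Beside it stands a barrier that comes to 35.5 kcal/mol above the complex of the two partners, in electronic energy at ωB97M-V/def2-TZVP//B3LYP-D3(BJ)/def2-SVP in the gas phase.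

Next along the path, the bonds to look at are H1-C1 and O4-H4, the two that are being lost. 74% into the stretch of the path in which the bonds change, the electronic energy at B3LYP-D3(BJ)/def2-SVP in the gas phase stands at 13.0 kcal/mol above the complex of the two partners; H1-C9 is 1.14 Å long (bond order 0.80), H4-N2 is 1.03 Å long (0.79), H1-C1 is 1.68 Å long (0.14), O4-H4 is 1.57 Å long (0.11).

From the point at 74% of that stretch the energy has 23.5 kcal/mol yet to fall to the minimum at the product end of the path. The step comes out with a reaction energy of -10.5 kcal/mol between the minima at the two ends of the path, in electronic energy at B3LYP-D3(BJ)/def2-SVP in the gas phase.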